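`Cc1ccc([C:3](/[CH:5]=[C:7](/C)[O:9][CH:4]=O)=[O:6])cc1`

A: The forecaster's first thought went to the formyl carbon C4 in this step: `Cc1ccc([C:3](/[CH:5]=[C:7](/C)[O:9][CH:4]=O)=[O:6])cc1>>Cc1ccc(/[C:3](=[CH:5]/[C:7](C)=[O:9])[O:6][CH:4]=O)cc1`.

B: What does the drawing itself say?

A: As drawn, from left to right, this step is a 1,5-shift of an acyl group between the two oxygens of an enol ester of a 1,3-dicarbonyl compound.

B: Walk me through the atoms.

A: On the left C4 is bonded to O9, and on the right it is bonded to O6. C3, C5 and C7 form the chain between the two oxygens, with the tolyl ring on C3 and the methyl group on C7. O6-C4 forms and O9-C4 breaks. Along the chain, C3-C5 rises to a double bond and C7-O9 rises to a double bond, while O6-C3 and C5-C7 each drop to a single bond. Each side of the drawing has one ketone and one enol ester, and the carbon skeleton stays as drawn.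

B: What did the forecaster make of the moment of transfer?

A: The forecaster pictured O6 attacking C4 while the O9-C4 bond stretched. It reasoned that C4 would pass through a tetrahedral-like arrangement. Both carbon-oxygen bonds should be partial and long at that point, and they should be roughly equal.

B: Equal, or leaning one way?

A: The forecaster expected the forming bond to be a little longer than the breaking one.

B: And where on the path should the transition state fall?

A: The forecaster judged the aryl ketone of the reactant to be somewhat better stabilized than the aryl enol of the product. It concluded that the two ends would lie close in energy, and it inferred a central transition state from that.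

B: What about the height of the climb?

A: The forecaster argued that electrons would have to be pushed through a tight ring with no charge separation. It reasoned that bond-making and bond-breaking at a carbonyl carbon would both belong to that climb.

B: Take the two carbon-oxygen bonds at the ends of the path.

A: The calculation has O9-C4 measuring 1.37 Å at the reactant end of the path, with O6-C4 measuring 1.37 Å at the product end of the path.

B: Now the saddle point, one bond at a time.

A: The optimised structure has O6-C4 measuring 1.66 Å at the transition state. The forecast of 1.92 Å for O6-C4 was 0.26 Å too long.

B: And the bond to O9?

A: The same structure shows O9-C4 measuring 1.67 Å. The forecast of 1.87 Å for O9-C4 was 0.20 Å too long. O6-C4 at the transition state, 1.66 Å, and O9-C4, 1.67 Å, are about the same. Charges are IAO charges and bond orders are Wiberg bond orders in the IAO basis, at B3LYP-D3(BJ)/def2-SVP.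

B: What are the orders of those two bonds at the saddle point?

A: The computed structure carries a bond order of 0.55 for O6-C4 at the transition state and a bond order of 0.54 for O9-C4.

B: And along the chain?

A: Within the carbon chain there is a bond order of 1.33 for C3-C5, next to a bond order of 1.37 for C5-C7. The bonds from the chain to the two oxygens show a bond order of 1.37 for C7-O9 and a bond order of 1.35 for O6-C3.

B: How far has the transfer come, then?

A: O6-C4 has covered 54% of the way to its product bond order, and O9-C4 has covered 48% of the way to its product bond order. The two forming and breaking bonds have made 51% of their change in bond order on average. The step carries a synchronicity of 0.95 at the transition state. Along the path the bonds change in one stage. The blind forecast that the transition state would be central holds: this is a central transition state.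

B: What do the charges on the three central atoms do?

A: On the oxygens the calculation has -0.44 e on O6 at the reactant end of the path and -0.32 e on O9. At the saddle point the same two atoms carry -0.37 e on O6 at the transition state and -0.37 e on O9. For C4 the figures are 0.42 e on C4 at the reactant end of the path and 0.42 e on C4 at the transition state.

B: That leaves the energies. On what footing?

A: Unless something else is named, an energy here is an electronic energy at ωB97M-V/def2-TZVP on geometries from B3LYP-D3(BJ)/def2-SVP in the gas phase, and a barrier is counted from the minimum at the reactant end of the path.

B: What separates the two ends?

A: Between them the calculation has a reaction energy in electronic energy between the minima at the two ends of the path at ωB97M-V/def2-TZVP//B3LYP-D3(BJ)/def2-SVP in the gas phase that comes to 0.5 kcal/mol.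

B: And how high is the climb?

A: The path comes out with a barrier of 11.3 kcal/mol in electronic energy above the minimum at the reactant end of the path at ωB97M-V/def2-TZVP//B3LYP-D3(BJ)/def2-SVP in the gas phase. The blind forecast of 29.0 kcal/mol for the barrier in electronic energy above the minimum at the reactant end of the path at ωB97M-V/def2-TZVP//B3LYP-D3(BJ)/def2-SVP in the gas phase was 17.7 kcal/mol too high.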